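At the reactant end of the path, before any bond has started to change, the step stands as the left side of `CO[C@H:2]1[C:8](=O)[CH:4]=[C:9]1c1cccc([N+](=O)[O-])c1>>CO/[CH:2]=[C:9](\c1cccc([N+](=O)[O-])c1)[CH:4]=[C:8]=O`.

As drawn, from left to right, this step is an electrocyclic ring opening of a cyclobutenone to a vinylketene.

What is joined to what in the reactant? Its carbon ring has four atoms, and it is closed by single and double bonds alike. Going round the ring, C2 is bonded to C8, C8 to C4, C4 to C9, and C9 back to C2. The double bond of the ring is C4-C9. C8 is the carbonyl carbon, so its oxygen stands outside the ring.

Which groups sit on the reacting atoms? C2 carries a methoxy group and one hydrogen, and it is the stereocentre of the molecule. C8 carries the carbonyl oxygen and no hydrogen. C4 carries one hydrogen. C9 carries a phenyl ring, and that phenyl ring bears a nitro group in the meta position relative to C9. So the two carbons of the single bond that opens are a carbonyl carbon and a carbon bearing the methoxy oxygen, while the aryl group stands on the ring carbon next to C2.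

Which bonds change? C8-C2 breaks, and with it the ring is lost. No new bond forms between atoms that were apart. The other changes lie in the bonds that remain: C8-C4 rises to a double bond, C9-C2 rises to a double bond, and C4-C9 drops to a single bond.

What stands at the product end? The right side is an open chain. C2 still carries its methoxy group and its hydrogen, and it is now a doubly bonded carbon, so the stereocentre is gone. C9 still carries the nitrophenyl group and links the two double bonds of the chain through its single bond to C4. C4 still carries its hydrogen. C8 is now doubly bonded both to C4 and to its oxygen, and this end of the chain is the ketene.

Energies are electronic, at B3LYP-D3(BJ)/def2-SVP in the gas phase, counted from the minimum at the reactant end of the path; how far a bond has come means the share made of its change in Wiberg bond order between the path's two ends. 21.2 kcal/mol is the barrier, -2.8 kcal/mol the reaction energy. The saddle point in numbers: C8-C2 2.08 Å (bond order 0.41). At the saddle point the breaking bond has come 56% of its way; its class, 632 steps computed alike, has a median of 59%, with eight of ten from 56% to 63%: this step lies at the lower edge of that span, within a point of its end. Of these steps the half with a reaction energy of -1.5 kcal/mol or under has its saddle points at a median of 58%, the other half at 60%: in this class the bonds have come less far at the saddle points of the steps with the lower reaction energies; this step is of the half with the lower reaction energies. Over 87 classes computed alike the classes' saddle points lie at a median of 27% in the most downhill third of the classes, by their median reaction energies (-107.9 kcal/mol to -31.5 kcal/mol), of 39% in the middle third and of 51% in the third at the uphill end (-9.5 kcal/mol to +39.7 kcal/mol); this step's class, at -1.5 kcal/mol, stands in the last third; for related steps textbooks know this direction, the more downhill the earlier the saddle point, as the Hammond postulate. Within 4 points of the median of this step's class: there lie eight of ten or more of its steps, and so much a next step of the class has to allow for; less far the lower that next step's reaction energy.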